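Start with what is drawn: `C[C:5]1=[CH:4][CH:1]=[CH:8]C1.CCOC(=O)[C:2]#[CH:9]>>CCOC(=O)[C:2]1=[CH:9][C@H:8]2C[C@:5]1(C)[CH:4]=[CH:1]2`. What sits on the reacting atoms? On the left stands `C[C:5]1=[CH:4][CH:1]=[CH:8]C1`, a five-membered ring in which C5 carries a methyl group and C8 carries a hydrogen, with a methylene carbon linking the two. The four carbons C5, C4, C1 and C8 make up the diene. Its partner is `CCOC(=O)[C:2]#[CH:9]`, where the ester group sits on C2 and C9 carries a hydrogen.

What must change? Read across the arrow and you see two new bonds: C5-C2 forms and C8-C9 forms. C4-C1 rises to a double bond, C5-C4 drops to a single bond, C1-C8 drops to a single bond, and C2-C9 goes down from a triple to a double bond. At the transition state the reacting atoms form a ring of six atoms. As drawn, from left to right, this step is a Diels-Alder reaction with an alkyne as the dienophile. Turning an acyl group about its bond to the alkyne carbon can give more than one saddle point, and only one of them is given here, so its barrier is not shown to be the lowest; in a check of twelve reactions of ester and ketone alkynes (b3lyp-d3bj with def2-svp, three starts each, one group turned) two or three were found, the next about as high as the lowest on ten.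

What might you expect from the structures alone? The forecaster reasoned that the ring held the diene in the reactive arrangement with its ends close together, so reaching the transition state should cost little. The forecaster thought that the ester group on C2 would lower the accepting orbital of the alkyne. The forecaster judged that the methyl group on C5 would make the pairing of C5 with C2 the favourable one. The forecaster expected some extra cost from bringing the ester-bearing C2 toward the methyl-bearing C5. The forecaster reasoned that trading two pi bonds for two new sigma bonds would make the step downhill, and that the bicyclic product would give back part of that gain.

So how high is the barrier? Here the level is ωB97M-V/def2-TZVP//B3LYP-D3(BJ)/def2-SVP in the gas phase, energies are told in electronic energy and a barrier is measured from the separated molecules, save where something else is named. The calculation gives a barrier that comes to 14.8 kcal/mol in electronic energy above the separated molecules at ωB97M-V/def2-TZVP//B3LYP-D3(BJ)/def2-SVP in the gas phase. The blind forecast of 18.0 kcal/mol for the barrier in electronic energy above the separated molecules at ωB97M-V/def2-TZVP//B3LYP-D3(BJ)/def2-SVP in the gas phase lies 3.2 kcal/mol over the calculated value.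

But where do you start counting? The two partners can also settle into a complex at the reactant end of the path, and that minimum is a starting point of its own. Counted from there, the saddle point has a barrier that comes to 19.7 kcal/mol in electronic energy above the complex of the two partners at ωB97M-V/def2-TZVP//B3LYP-D3(BJ)/def2-SVP in the gas phase. How far apart do the two zeros lie? Counted from the complex of the two partners the barrier in electronic energy at B3LYP-D3(BJ)/def2-SVP in the gas phase is 7.2 kcal/mol higher than counted from the separated molecules. One caution: in a basis of this size each partner borrows the other's basis functions once the two are close, which lowers the complex and the transition state by a few kcal/mol against the separated molecules (basis-set superposition).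

Now keep the structures fixed and change the method of calculation. What do you get? On the geometries optimised at B3LYP-D3(BJ)/def2-SVP, the saddle point's and those of the minima on both sides, the barrier in electronic energy above the separated molecules in the gas phase comes to 6.9 kcal/mol at B3LYP-D3(BJ)/def2-SVP, 10.5 kcal/mol at B3LYP-D3(BJ)/def2-TZVP, 11.1 kcal/mol at M06-2X/6-31G(d) and 14.8 kcal/mol at ωB97M-V/def2-TZVP. Take the shifts in turn. Going from B3LYP-D3(BJ)/def2-SVP to B3LYP-D3(BJ)/def2-TZVP//B3LYP-D3(BJ)/def2-SVP, in electronic energy in the gas phase, raises the barrier, counted from the separated molecules, by 3.6 kcal/mol. The other shift has the same starting point: going from B3LYP-D3(BJ)/def2-SVP to M06-2X/6-31G(d)//B3LYP-D3(BJ)/def2-SVP, in electronic energy in the gas phase, raises the barrier, counted from the separated molecules, by 4.2 kcal/mol.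

And where does the step lead? The path ends with a reaction energy of -35.9 kcal/mol in electronic energy between the minima at the two ends of the path at ωB97M-V/def2-TZVP//B3LYP-D3(BJ)/def2-SVP in the gas phase. The same two minima show a reaction energy of -33.8 kcal/mol in electronic energy between the minima at the two ends of the path at B3LYP-D3(BJ)/def2-SVP in the gas phase. The separate molecules show a reaction energy of -41.6 kcal/mol in electronic energy between the separate, relaxed molecules of the two sides at ωB97M-V/def2-TZVP//B3LYP-D3(BJ)/def2-SVP in the gas phase. The blind forecast of -41.0 kcal/mol for the reaction energy in electronic energy between the separate, relaxed molecules of the two sides at ωB97M-V/def2-TZVP//B3LYP-D3(BJ)/def2-SVP in the gas phase lies 0.6 kcal/mol over the calculated value and counts as a hit.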